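Bonds first, and I read them off this drawing: `[CH:9]#[N+:8][NH-:6].COc1ccccc1C[C:5]#[CH:2]>>COc1ccccc1C[c:5]1[cH:9][n:8][nH:6][cH:2]1`. Two bonds form, C9-C5 and N6-C2. Nothing on the drawing breaks outright. C9-N8 starts as a triple bond. C5-C2 starts as a triple bond too. In the product, both stand inside a five-membered ring. C5 carries the methylene bridge to the benzene ring with its methoxy group, and that arm stays untouched on the drawing.

The step drawn here, read from left to right, is a 1,3-dipolar cycloaddition of a nitrile imine to an alkyne.

I have one set of structures to work with. The saddle point and the minima on both sides were optimised at B3LYP-D3(BJ)/def2-SVP in gas phase. At the saddle point, the reacting atoms C9, N8, N6, C2 and C5 form a ring of five atoms.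

Now I ask what it costs to reach that saddle point. How high is the barrier at the geometry's own level? What do the other levels make of these same structures? How far apart do their numbers stand?

I fix the convention: what follows is electronic energy at B3LYP-D3(BJ)/def2-SVP in the gas phase, with each barrier counted from the separated molecules, wherever nothing else is named. In the calculation, the step faces a barrier that comes to 6.3 kcal/mol above the separated molecules, in electronic energy at B3LYP-D3(BJ)/def2-SVP in the gas phase. I keep the structures and change the basis set. This single point comes out with a barrier that comes to 4.8 kcal/mol above the separated molecules, in electronic energy at B3LYP-D3(BJ)/6-31G(d)//B3LYP-D3(BJ)/def2-SVP in the gas phase. Now I change functional and basis set in one move. That single point comes out with a barrier that comes to 10.7 kcal/mol above the separated molecules, in electronic energy at M06-2X/def2-TZVP//B3LYP-D3(BJ)/def2-SVP in the gas phase.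

Next I turn to the other end of the step, the product against the two reactants, and I keep the same order of levels. For the geometry's own level, I note a -108.9 kcal/mol reaction energy between the separate, relaxed molecules of the two sides, in electronic energy at B3LYP-D3(BJ)/def2-SVP in the gas phase. The basis-set change brings a -109.6 kcal/mol reaction energy between the separate, relaxed molecules of the two sides, in electronic energy at B3LYP-D3(BJ)/6-31G(d)//B3LYP-D3(BJ)/def2-SVP in the gas phase. The change of functional and basis set brings a -105.6 kcal/mol reaction energy between the separate, relaxed molecules of the two sides, in electronic energy at M06-2X/def2-TZVP//B3LYP-D3(BJ)/def2-SVP in the gas phase.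

Finally, I set each barrier against the geometry's own level, in that same order. I take the basis-set change: in electronic energy in the gas phase, the change from B3LYP-D3(BJ)/def2-SVP to B3LYP-D3(BJ)/6-31G(d)//B3LYP-D3(BJ)/def2-SVP lowers the barrier, counted from the separated molecules, by 1.5 kcal/mol. Now the change of functional and basis set: in electronic energy in the gas phase, the change from B3LYP-D3(BJ)/def2-SVP to M06-2X/def2-TZVP//B3LYP-D3(BJ)/def2-SVP raises the barrier, counted from the separated molecules, by 4.4 kcal/mol.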